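`C1CCC([S@:9]([S:2][CH3:7])=[O:8])C1`

Two sulfur atoms stand next to each other in the reactant, and each carries one carbon group, a cyclopentyl ring on S9 and a methyl group, C7, on S2: `C1CCC([S@:9]([S:2][CH3:7])=[O:8])C1>>[CH2:7]=[S:2].C1CCC([S:9][OH:8])C1`. As drawn, from left to right, this step is a syn elimination of a thiosulfinate over five centres, giving a thiocarbonyl compound and a sulfenic acid. S9 is the sulfinyl sulfur: besides the ring carbon and S2 it bears the doubly bonded O8, and it is drawn with a defined configuration. S2 is bonded to S9 and C7. H7 is one of the three hydrogens of the methyl group. It passes from C7 to O8: H7-C7 breaks and H7-O8 forms. S2-S9 breaks as well, which divides the molecule into two products. C7-S2 rises to a double bond, giving thioformaldehyde. S9-O8 drops to a single bond. In the sulfenic acid, O8 carries the former H7, and S9 is drawn with no configuration. Every structure stays as optimised in the gas phase; a solvent model changes the energy alone; barriers are told in electronic energy, at B3LYP-D3(BJ)/def2-SVP; as its zero a barrier has the reactant at its lowest located minimum. For this step the calculation gives a barrier of 18.1 kcal/mol in the gas phase and of 19.6 kcal/mol in a conductor-like polarizable continuum model of acetonitrile: a change of +1.5 kcal/mol. With 96 steps of this class counted, this change of medium moves the barrier by +0.9 kcal/mol in the median; +0.1 kcal/mol to +1.5 kcal/mol covers eight of ten steps; this step, itself counted, lies at the upper edge of that span. If a further step of this class is in question, the barrier in the conductor-like model of acetonitrile is estimated as the one in the gas phase plus 0.9 kcal/mol; the margin on that is 0.8 kcal/mol (so far does the span reach from its median); that margin is on the change of medium alone; more than half of the median shift is margin here (0.8 kcal/mol of 0.9 kcal/mol): the direction carries to a further step, the size much less so. On the present step 18.1 kcal/mol plus 0.9 kcal/mol comes out at 19.0 kcal/mol, and the calculation in the conductor-like model of acetonitrile has 19.6 kcal/mol, and that leaves 0.6 kcal/mol, inside the margin; with nothing added the gap would be 1.5 kcal/mol. The def2-SVP basis is too small for the bonds of oxidised sulfur. With the geometries unchanged, a better level, ωB97M-V/def2-TZVP, gives this step a gas-phase barrier of 28.7 kcal/mol.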